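Look at what sits on or next to the reacting atoms in `N#C[c:4]1[cH:7][cH:8]o[cH:5]1.C/[CH:2]=[CH:3]/[N+](=O)[O-]>>C[C@@H:2]1[C@H:5]2O[C@H:8]([CH:7]=[C:4]2C#N)[C@H:3]1[N+](=O)[O-]`: a cyano group on C4, right beside the reacting C5, a nitro group on C3 and a methyl group on C2. As drawn, from left to right, this step is a Diels-Alder reaction.

What are the two molecules? `N#C[c:4]1[cH:7][cH:8]o[cH:5]1` is a furan that carries its cyano group at C4: a five-membered ring in which the oxygen links C5 and C8, with C4 and C7 on the other side of the ring. As drawn, it has double bonds at C4-C5 and C8-C7, joined by the single bond C7-C4. The other molecule, `C/[CH:2]=[CH:3]/[N+](=O)[O-]`, is an alkene with its double bond at C3-C2, and the nitro and methyl groups stand trans across that bond.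

Which atoms react? In the furan, C5 and C8, the two ring carbons bonded to the oxygen, each bearing a hydrogen. In the alkene, C2 and C3, each also bearing a hydrogen. Which bonds form? Two of them: C5-C2 and C8-C3. So C5, beside the cyano-bearing carbon, meets the methyl-bearing carbon, and C8 meets the nitro-bearing carbon. What becomes of the double bonds? C4-C5 drops to a single bond, C8-C7 drops to a single bond, C3-C2 drops to a single bond, and C7-C4 rises to a double bond. The calculation has an exo transition state, with the reacting atoms in a ring of six atoms.

What is new in the product? A six-membered carbocycle closed by the two new bonds, bridged by the oxygen between C5 and C8, with the cyano group now on a carbon of the new ring double bond.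

Geometries from B3LYP-D3(BJ)/def2-SVP; on them electronic energies in the gas phase, barriers from the separated molecules. 26.7 kcal/mol at B3LYP/def2-SVP, 17.1 kcal/mol at B3LYP-D3(BJ)/def2-SVP: this step's barrier moves by -9.6 kcal/mol between the two. That move has a median of -10.5 kcal/mol in its class (3,831 steps computed alike) and runs from -12.3 kcal/mol to -9.0 kcal/mol in eight of ten: this step lies inside that span. What to allow for on a next step of this class computed alike: 1.8 kcal/mol around the barrier at B3LYP/def2-SVP with the class's median added, as in eight of ten or more of these steps. For this step the sum is 16.2 kcal/mol and the barrier at B3LYP-D3(BJ)/def2-SVP 17.1 kcal/mol: 0.9 kcal/mol apart, within the allowance.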